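Bonds form and break at the metal in this step: `[Pd:2]<-1(<-[CH:5](=[CH2:1]1)C#N)([c:3]1c(n2c(C(=O)NC[C@@H]2CC(OC)=O)c1)Br)([Br:4])<-[P:6](c1ccccc1)(c1ccccc1)c1ccccc1>>[Pd:2]1([Br:4])(<-[c:3]2(cc3n(c2Br)[C@H](CNC3=O)CC(OC)=O)[CH2:1][C@@H:5]1C#N)<-[P:6](c1ccccc1)(c1ccccc1)c1ccccc1`. In the drawing C3-C1 forms while Pd2-C1 breaks and Pd2-C3 loosens. In kind, the step is an insertion of an alkene into a bond between palladium and an aryl carbon. At the start Pd2 carries triphenylphosphine and bromide. The same palladium holds the alkene, which has a cyano group on C5, and the aryl carbon C3. That carbon belongs to a pyrrole ring fused to a lactam ring, with a bromine on the ring carbon beside C3, and the lactam ring carries a methyl ester side chain. The origin of both energies and geometries is a neural network potential, OrbMol v2. On Pd2, C3 lies opposite Br4 at the start and C5 opposite P6 at the end; forms with the ligands rearranged were not computed. At the start the alkene already lies near the plane of the other ligands, and the cost of turning it from an upright form is not counted.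

The forecaster was given the structures, the type of step, the method and a remark on the start, but no number. The forecaster read a neutral square-planar centre with the alkene next to the aryl group, a sensible geometry for migration, and judged that little rotation was needed, so most of the barrier lay in bending C3 over to C1. It reasoned that the cyano group made the alkene a good acceptor, held firmly through back-donation, which stabilised the start and raised the barrier somewhat. It also took C1, the unsubstituted terminus, as electrophilic, so the electron-rich pyrrole-type aryl migrated readily there, leaving palladium on C5 beside the cyano group. The bromine beside C3 added some crowding but twisted the ring out of the plane, which suited migration, and the neutral charge made the centre less electrophilic than a cationic one, so it settled on a moderate barrier. It weighed the loss of a carbon-carbon pi bond and a metal-alkene bond against the new carbon-carbon sigma bond, with the ring's contact through C3 partly refilling the vacant site, and foresaw moderate exothermicity. For the saddle point it pictured a tight arrangement of Pd2, C3, C1 and C5, with Pd2-C3 only a little stretched as the metal kept hold of the migrating carbon.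

The calculation gives the geometry bond by bond. At the start C3-C1 is 2.75 Å, at the transition state 1.99 Å, at the end 1.52 Å. The guess for C3-C1 at the saddle, 2.05 Å, was 0.06 Å too long. At the start Pd2-C3 is 2.00 Å, at the transition state 2.07 Å. For Pd2-C3 at the saddle point the guess came to 2.10 Å, 0.03 Å too long. Pd2-C1 passes from 2.37 Å through 2.43 Å in the transition state to 2.68 Å. Pd2-C5 is 2.13 Å in the transition structure and 2.05 Å at the end. C5-C1 moves from 1.35 Å through 1.42 Å in the transition state to 1.53 Å. C3 stays on Pd2 at the end in a looser hold, drawn as an arrow. The remaining ligands and the angle at the metal complete the picture. At the start Pd2-P6 is 2.27 Å, at the transition state 2.30 Å, at the end 2.40 Å. At the start Pd2-Br4 is 2.52 Å, at the saddle point 2.47 Å, at the end 2.43 Å. The angle C3-Pd2-C5 is 107° at the start and 87° at the transition state.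

OrbMol v2 aims to copy ωB97M-V/def2-TZVPD; a small network taught at that level on similar steps corrected its electronic energies. Zero-point energy is left out of the electronic energies. The measure is gas-phase electronic energy, from the starting minimum. The step has a barrier that comes to 11.3 kcal/mol. The path began from a single initial conformer. The forecast of 16.0 kcal/mol for the barrier proved 4.7 kcal/mol too high. The step ends 12.3 kcal/mol below its start. The profile also holds an activation barrier of 23.6 kcal/mol for the way back. The forecast of -11.0 kcal/mol for the end minus the start was 1.3 kcal/mol too high. The remaining steps of the cycle were not computed.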